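The forecaster could see the drawn structures, the list of bonds that change, and the method by which the answer was to be obtained; it could see no energy, no distance and no bond order. The starting material is `C=C(/N=N/N)C(C)N`, written with its labels as `C=[C:8](/[N:3]=[N:6]/N)[CH:5](C)[NH2:7]`. It falls apart into two fragments, `[H]/[N:7]=[CH:5]\C` and `C=[C:8]=[N:3][NH:6]N`. Read off the drawings, H7 sits on the amine nitrogen N7, which is bonded to C5; C5 is bonded to C8; C8 carries N3, and N3 is doubly bonded to N6. These six atoms can close a ring. Within it N7-H7 breaks, N6-H7 forms and C5-C8 breaks. In the drawn products C5-N7 rises to a double bond, C8-N3 rises to a double bond, and N3-N6 drops to a single bond.

From this the forecaster reasoned toward a barrier by weighing two things. It thought that a hydrogen leaving an amine nitrogen should move more easily than one leaving carbon, and that the azo nitrogen should take it up readily. Against this the forecaster argued that cleaving a strong carbon-carbon bond and building a cumulated product would be costly, so that the transition state would have to carry much of that cost. The substituents on C5 and C8 were expected to help only mildly. The forecaster concluded that the barrier should lie below that of an all-carbon analogue while remaining demanding.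

On geometry, the forecaster reasoned that the cyclic arrangement would keep H7 near the midpoint of its transfer. It expected the hydrogen to stand somewhat closer to the nitrogen it leaves than to the nitrogen it joins. Overall the forecaster judged that the transition state would be central.

The calculation locates a saddle point in which the reacting atoms form the six-membered ring, with a single imaginary frequency of 1202i cm-1. Its geometry shows N6-H7 at 1.22 Å and N7-H7 at 1.34 Å and C5-C8 at 2.24 Å at the transition state. For the two bonds to hydrogen, N6-H7 at the transition state, 1.22 Å, is shorter than N7-H7, 1.34 Å. The forecaster's guess that the hydrogen would stand closer to the nitrogen it leaves therefore does not hold. The starting values are an N7-H7 distance of 1.02 Å at the reactant end of the path and a C5-C8 distance of 1.53 Å. The motion along the imaginary mode is divided among the three bonds as follows: of the stretching of the three forming and breaking bonds in the imaginary mode, N7-H7 makes up 54%, and of the stretching of the three forming and breaking bonds in the imaginary mode, N6-H7 makes up 45%, while of the stretching of the three forming and breaking bonds in the imaginary mode, C5-C8 makes up 1%.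

How far has each bond changed at this point? As to the quantities used, the bond orders are of Wiberg's kind, in the IAO basis and the charges are IAO charges, at B3LYP-D3(BJ)/def2-SVP. The calculation gives a bond order of 0.51 for N6-H7 at the transition state, a bond order of 0.39 for N7-H7 and a bond order of 0.29 for C5-C8. The bonds that alter only in order appear with a bond order of 1.56 for C5-N7, a bond order of 1.57 for C8-N3 and a bond order of 1.34 for N3-N6. Expressed as progress, N6-H7 has covered 62% of the way to its product bond order, and N7-H7 has covered 63% of the way to its product bond order. For the carbon-carbon bond, C5-C8 has covered 70% of the way to its product bond order. On average the three forming and breaking bonds stand at 65% of their change in bond order, and the calculation assigns a synchronicity of 0.96 at the transition state. As for the course of the path, along the path the bonds change in one stage, and along the path N7-H7 and N6-H7 change together. The charges at the migrating hydrogen are H7 with a charge of 0.23 e at the reactant end of the path and H7 with a charge of 0.24 e at the transition state.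

The energies come next, and a convention is needed: energies are given in electronic energy at M06-2X/def2-TZVP//B3LYP-D3(BJ)/def2-SVP in the gas phase, unless something else is named, and a barrier is counted from the minimum at the reactant end of the path. The calculation gives a 61.8 kcal/mol barrier in electronic energy above the minimum at the reactant end of the path at M06-2X/def2-TZVP//B3LYP-D3(BJ)/def2-SVP in the gas phase. For the step as a whole it gives a reaction energy of 37.6 kcal/mol in electronic energy between the minima at the two ends of the path at M06-2X/def2-TZVP//B3LYP-D3(BJ)/def2-SVP in the gas phase.

The items of the forecast can now be taken one at a time. On the forming bond to hydrogen: the blind forecast of 1.32 Å for N6-H7 at the transition state came out 0.10 Å too long, which counts as a hit. On the breaking bond to hydrogen: the forecast of 1.24 Å for N7-H7 came out 0.10 Å too short, which counts as a hit. On the position of the saddle point: the blind forecast that the transition state would be central does not hold: the saddle point is late. On the barrier: the blind forecast of 38.0 kcal/mol for the barrier in electronic energy above the minimum at the reactant end of the path at M06-2X/def2-TZVP//B3LYP-D3(BJ)/def2-SVP in the gas phase came out 23.8 kcal/mol too low.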